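`C=CC[N+:3](=[CH2:5])[O-:7].C=CC[CH:6]=[CH2:2]`

An allyl group sits on N3 and a second allyl group sits on C6 in the step `C=CC[N+:3](=[CH2:5])[O-:7].C=CC[CH:6]=[CH2:2]>>C=CC[N:3]1[CH2:5][C@H:6](CC=C)[CH2:2][O:7]1`. The step drawn here, read from left to right, is a 1,3-dipolar cycloaddition of a nitrone to an alkene. The molecule `C=CC[N+:3](=[CH2:5])[O-:7]` is the nitrone: N3 bears a formal positive charge, the attached O7 bears a formal negative charge, and N3 is doubly bonded to the methylene end C5. The alkene partner `C=CC[CH:6]=[CH2:2]` is a chain of five carbons with a terminal double bond at each end; its reacting double bond joins C6 to the methylene end C2. On the product side stands one molecule, `C=CC[C@@H:6]1[CH2:2][O:7][N:3](CC=C)[CH2:5]1`, an isoxazolidine: a saturated ring of five atoms in which a nitrogen is bonded directly to an oxygen. Two bonds are new: C5-C6 forms between the methylene end of the nitrone and the allyl-bearing alkene carbon, and O7-C2 forms between the nitrone oxygen and the unsubstituted alkene carbon. The bond C5-N3 drops to a single bond, and the bond C6-C2 drops to a single bond. No connection between two atoms is lost outright. N3 and O7 carry no formal charge in the product. C6 is a stereocentre in the product, drawn as one enantiomer. Both reaction energies are taken between the separate, relaxed molecules of the two sides, the reactant side's energy being taken off the product side's; throughout this class two molecules become one; energies, geometries and harmonic frequencies alike come from B3LYP-D3(BJ)/def2-SVP, gas phase. A correction of +4.7 kcal/mol leads from this step's reaction energy of -31.4 kcal/mol in electronic energy to -26.7 kcal/mol with zero-point energy. The correction is a change in zero-point energy, the energy that every vibration keeps even at absolute zero: one molecule made from two has more vibrations than the two had together. Taking every class together, over 22,029 computed steps in which two molecules become one, none larger than 28 non-hydrogen atoms, the median of the corrections is +4.5 kcal/mol and four in five fall between +3.4 kcal/mol and +5.6 kcal/mol; for a similar step of a class not counted here: add 4.5 kcal/mol to its electronic reaction energy; margin 1.1 kcal/mol. That margin comes from the classes counted, most of them cycloadditions, and holds less often outside them. Within the class, over 494 counted steps, the correction has its median at +4.2 kcal/mol; +3.6 kcal/mol to +4.7 kcal/mol holds four of five; this step lies at the upper end of that range. For a further step of the class: add 4.2 kcal/mol to its electronic reaction energy to obtain the one with zero-point energy; margin 0.6 kcal/mol, as far as that range reaches from the median; what the margin covers is the correction's spread, not the error of a reaction energy. For this step the count of molecules alone leads to -26.9 kcal/mol, the calculation to -26.7 kcal/mol: a gap of 0.2 kcal/mol, inside the count's margin of 1.1 kcal/mol. By the class's median, -31.4 kcal/mol plus 4.2 kcal/mol, the estimate for this step is -27.2 kcal/mol: a gap of 0.5 kcal/mol to the computed -26.7 kcal/mol, inside the class's margin of 0.6 kcal/mol; here the coarser rule comes nearer.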